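`C[N+:4](=[CH2:8])[N-:6]C(=O)C(F)(F)F.COC(OC)[C:9]#[CH:3]>>COC(OC)[C:9]1=[CH:3][N:6](C(=O)C(F)(F)F)[N:4](C)[CH2:8]1`

`C[N+:4](=[CH2:8])[N-:6]C(=O)C(F)(F)F.N#CC[C:9]#[CH:3]>>C[N:4]1[CH2:8][C:9](CC#N)=[CH:3][N:6]1C(=O)C(F)(F)F`

The two reactions drawn here belong to one class: read from left to right, each is a 1,3-dipolar cycloaddition of an azomethine imine to an alkyne.

Same in the dimethoxymethyl member and the cyanomethyl member: the azomethine imine, drawn as a chain of three atoms. C8 is a methylene end, double-bonded to N4. N4 carries a methyl group and the formal positive charge. N6, singly bonded to N4, carries the formal negative charge and a trifluoroacetyl group. The other molecule in each is a terminal alkyne: C9 triple-bonded to C3, a hydrogen on C3, the varied group on C9.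

Two bonds form, the same two in both members: C8-C9 and N6-C3. No bond breaks. C8-N4 drops to a single bond, and C9-C3 goes from triple to double. The bond between the two nitrogens stays, and the drawn products carry no formal charges.

The one change is the group on C9, an atom that gains a bond. In the dimethoxymethyl member, that group is a carbon bearing one hydrogen and two methoxy groups, and this carbon is bonded straight to C9. In the cyanomethyl member, it is a methylene carbon bonded to C9 and bearing a cyano group.

Each product is a neutral five-membered ring of C8, C9, C3, N6 and N4, the two nitrogens adjacent, with C9-C3 as its double bond. N4 keeps its methyl group, N6 its trifluoroacetyl group, and the varied group stays on C9, now a ring atom.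

Which barrier is the lower is said only for gaps over 1.0 kcal/mol; a barrier means, for both members, the height above the separated molecules; all barriers here are electronic energies from one level, B3LYP-D3(BJ)/def2-SVP; both media use one set of geometries, optimised in the gas phase.

The barriers in the gas phase are 3.0 kcal/mol for the dimethoxymethyl member and 5.4 kcal/mol for the cyanomethyl member; between the two lies a gap of 2.4 kcal/mol, the dimethoxymethyl member being the lower.

In a conductor-like polarizable continuum model of toluene the calculation gives 5.7 kcal/mol for the dimethoxymethyl member and 8.2 kcal/mol for the cyanomethyl member; between the two lies a gap of 2.5 kcal/mol, the dimethoxymethyl member being the lower.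

With the change of medium the dimethoxymethyl member's barrier moves by +2.7 kcal/mol and the cyanomethyl member's by +2.8 kcal/mol; taken as the cyanomethyl member's barrier less the dimethoxymethyl member's, the gap is +2.4 kcal/mol in the gas phase and +2.5 kcal/mol in the conductor-like model of toluene, a move of 0.1 kcal/mol.

Across 150 counted pairs of 171 reactions in this class, 1.8 kcal/mol is the median size of a barrier's move and 0.3 kcal/mol that of a gap's; eight of ten gaps move by 0.7 kcal/mol or less; of the 104 pairs with a called gap in the gas phase the order is the same in the conductor-like model of toluene for 92, the other way round for none and too close to call for 12; this pair is among those counted.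

When a further pair of the class is taken up, carry the gap over from the gas phase to the conductor-like model of toluene unchanged and allow 0.7 kcal/mol, which covers eight cases of ten; against a gap's 0.3 kcal/mol, a barrier's own median move is 1.8 kcal/mol: twice as much or more; what is counted is what the change of medium does to a pair's gap, not the error of the continuum model.

Worked on this pair: a move of 0.1 kcal/mol, within the allowance of 0.7 kcal/mol; the order of the two holds, with the dimethoxymethyl member the lower in the gas phase as in the conductor-like model of toluene.

How often such an estimate holds was counted on some computed cases of the class; for further cases it may hold less often.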